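Which bonds have to be made and broken stands in the atom labels of `CC(C)(CC#N)[C:7]#[CH:6].C[S:1][OH:2]>>CC(C)(CC#N)[C:7](=[CH2:6])[S@:1](C)=[O:2]`. The step drawn here, read from left to right, is a syn addition of a sulfenic acid to an alkyne over five centres, giving the vinyl sulfoxide. On the left stand two molecules: the terminal alkyne `[CH:6]#[C:7]C(C)(C)CC#N` and the sulfenic acid `C[S:1][OH:2]`. In the alkyne, C6 and C7 are joined by a triple bond; C6 carries one hydrogen, and C7 carries a carbon that bears two methyl groups and a cyanomethyl group. In the acid, S1 carries a methyl group and O2, and O2 carries H2. On the right stands one molecule, the vinyl sulfoxide `[CH2:6]=[C:7]([S@:1](C)=[O:2])C(C)(C)CC#N`. Two bonds are new in it: C6-H2 and C7-S1. One bond is gone: O2-H2. H2 passes from O2 to C6. C6 is now the end of the chain, a methylene group with two hydrogens, the former H2 one of them, and C6-C7 is drawn as a double bond. C7 holds S1, C6 and the carbon with the two methyl groups, and it has no hydrogen. S1 is bonded to the methyl group, C7 and O2, the link to O2 is drawn double, and the drawing fixes the configuration at S1. By reaction energy is meant the difference between the separate, relaxed molecules of the two sides; the comparison is of electronic energies in the gas phase; the geometries come from B3LYP-D3(BJ)/def2-SVP and stay the same at both levels. At B3LYP-D3(BJ)/def2-SVP this step's reaction energy is -24.4 kcal/mol; at ωB97M-V/def2-TZVP it is -28.2 kcal/mol, a shift of -3.8 kcal/mol. In this class, with 289 steps counted, the same change of level shifts the reaction energy by -4.4 kcal/mol in the median, by -5.1 kcal/mol to -2.8 kcal/mol in eight of ten; this step, one of those counted, lies inside that span. For a further step of this class, the estimate of the reaction energy at ωB97M-V/def2-TZVP is the value at B3LYP-D3(BJ)/def2-SVP less 4.4 kcal/mol, give or take 1.6 kcal/mol, as far as that span reaches from the median; the margin is on the shift between the two levels alone, not on how accurate either level is. This step by the rule: -24.4 kcal/mol less 4.4 kcal/mol comes to -28.8 kcal/mol, against -28.2 kcal/mol at ωB97M-V/def2-TZVP, a gap of 0.6 kcal/mol, inside the margin.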